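On seeing `C1(=NNC(=O)OC(C)(C)[C:4]#[CH:2])C(Cl)=C(Cl)C(Cl)=C1Cl.C1([N:3]=[N+:9]=[N-:7])CCCCC1>>C1CCC([n:3]2[n:9][n:7][c:4](C(OC(=O)NN=C3C(Cl)=C(C(=C3Cl)Cl)Cl)(C)C)[cH:2]2)CC1`, the forecaster thought the alkyne essentially unactivated. In kind, the step is a cycloaddition of an azide to a terminal alkyne that gives the 1,4-triazole. In the drawn reactants C2 is the terminal alkyne carbon, and C4 is the alkyne carbon bonded to the tertiary carbon that bears two methyl groups and the carbamate oxygen. N3 bears the cyclohexyl ring, N7 is the terminal azide nitrogen, and N9 stands between them. Two bonds form, C2-N3 and C4-N7. In the product the triazole ring contains C2, N3, N9, N7 and C4. Neither the carbamate nor the tetrachlorinated five-membered ring changes between the two sides as drawn.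

The forecaster was shown the structures, the changing bonds, the method and what was asked, and no number. The forecaster reasoned that the tertiary carbon was an insulating spacer. It reasoned that the carbamate and the electron-poor hydrazone were not conjugated with the triple bond, and that they could exert only a small inductive pull through the propargylic oxygen. The barrier should therefore resemble that of a simple alkyl azide with a simple alkyl alkyne. Both partners were expected to bend strongly before the new bonds gained much strength. The group at C4 should add a small cost, and contact between the two large partners should offset part of it.

For the geometry, the forecaster expected C4-N7 to be the shorter forming bond at the saddle point and C2-N3 the longer one. It reasoned that N7 was unhindered, and that N3 had to bring its alkyl group along. The tertiary group at C4 should push N7 away slightly, and that push should reduce this difference without reversing it.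

For the energies that follow, gas-phase electronic energy is meant, counted from the separate molecules. Both energies and geometries were produced by the neural network potential OrbMol v2. The potential aims to copy ωB97M-V with def2-TZVPD. Geometries and energies both carry a correction from a small network taught on similar steps at the potential's target DFT level. The overall step comes with a -79.1 kcal/mol reaction energy, between the separated, relaxed molecules of the two sides. How high is the saddle point? The computation gives an activation barrier of 15.6 kcal/mol. The blind forecast of 19.5 kcal/mol for the barrier ended up 3.9 kcal/mol too high. One initial conformer underlies the barrier.

The two new bonds appear as C2-N3 measuring 1.35 Å in the path's last minimum and C4-N7 measuring 1.36 Å at the product end. Now the saddle point itself. Bond orders (Wiberg) and charges stem from GFN2-xTB. The forming bonds show C2-N3 with a bond order of 0.28 in the transition structure and C4-N7 with a bond order of 0.26. The alkyne and azide units show C2-C4 with a bond order of 2.58, N3-N9 with a bond order of 1.47 and N9-N7 with a bond order of 2.09. The computed structure has C2-N3 of length 2.10 Å in the transition state. The forecast of 2.21 Å for C2-N3 ended up 0.11 Å too long. C2-N3 in the transition state, 2.10 Å, is shorter than C4-N7, 2.18 Å. The blind forecast of 2.07 Å for C4-N7 at the saddle point turned out 0.11 Å too short.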